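`C[O:3][C:7]Cl.C[SiH:2](C)c1ccccc1F`

Notes to self. C7 is the carbon to watch: as drawn it holds two neighbours, the methoxy oxygen O3 and a chlorine, and it carries no hydrogen. Si2 holds four neighbours: two methyl groups, an aryl ring and H2. The ring is a six-membered benzene ring with a fluorine on the carbon next to the one bound to the silicon. Written out, the step is `C[O:3][C:7]Cl.C[SiH:2](C)c1ccccc1F>>C[O:3][C@@H:7](Cl)[Si:2](C)(C)c1ccccc1F`.

The step drawn here, read from left to right, is an insertion of a singlet carbene into the Si-H bond of a hydrosilane.

Reading the two sides against each other: C7-Si2 forms, C7-H2 forms and Si2-H2 breaks. That makes two new bonds at C7 and one lost at Si2. H2 goes over from Si2 to C7. On the right, C7 holds four different neighbours: O3, the chlorine, Si2 and the former H2. Si2 again holds four neighbours, with C7 in the place of H2. The methyl group stays on O3, and the two methyl groups and the ring stay on Si2.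

What is open is the path itself: where its transition state lies, how high it stands, and how far the three bonds have come there. For the numbers in these notes, unless something else is named, an energy here is an electronic energy at B3LYP-D3(BJ)/def2-SVP in the gas phase and a barrier is counted from the complex of the two partners. For the bonds, charges are IAO charges and bond orders are Wiberg bond orders in the IAO basis. The path runs in one stage.

How long are C7-Si2, C7-H2 and Si2-H2 at a point on the stretch in which they change, and what are their bond orders? 51% of the way along the stretch of the path in which the bonds change, the electronic energy at B3LYP-D3(BJ)/def2-SVP in the gas phase lies 12.9 kcal/mol above the complex of the two partners; C7-Si2 measures 2.31 Å (bond order 0.31), C7-H2 measures 1.93 Å (0.19), Si2-H2 measures 1.52 Å (0.72).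

Where does the transition state lie? The transition state is reached at 66% of the stretch of the path in which the bonds change.

How high does it stand? The calculation gives a barrier that comes to 14.0 kcal/mol in electronic energy above the complex of the two partners at B3LYP-D3(BJ)/def2-SVP in the gas phase. Next to it stands a barrier that comes to 14.5 kcal/mol in electronic energy above the complex of the two partners at ωB97M-V/def2-TZVP//B3LYP-D3(BJ)/def2-SVP in the gas phase.

How far have the three bonds come at the transition state? Early or late is judged here by the bond orders: on average the three forming and breaking bonds have come 42% of their way at the transition state (early under 40%, late over 60%), which makes it central; the place on the way, in per cent of the stretch, is a second measure.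

Then C7-Si2, C7-H2 and Si2-H2 once more, at a point past the transition state. 98% of the way along the stretch of the path in which the bonds change, the electronic energy at B3LYP-D3(BJ)/def2-SVP in the gas phase lies 13.8 kcal/mol below the complex of the two partners; C7-Si2 measures 1.97 Å (bond order 0.75), C7-H2 measures 1.14 Å (0.89), Si2-H2 measures 2.07 Å (0.05).

The point at 98% of that stretch is not the path's end: its energy stands 44.1 kcal/mol above the minimum at the product end of the path. The step as a whole carries a reaction energy that comes to -57.9 kcal/mol in electronic energy between the minima at the two ends of the path at B3LYP-D3(BJ)/def2-SVP in the gas phase.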